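`O=[C:9]=[CH:4]F.C[Si](C)(C)OC[CH:3]=[O:1]`

Let us start with what is drawn. C4 carries one fluorine and one hydrogen and stands in a double bond to C9, and C9 carries a terminal oxygen through a second double bond. C3 is the aldehyde carbon, double-bonded to O1, and it bears one hydrogen and a methylene group. That methylene holds an oxygen capped by a trimethylsilyl group. On the board the whole step is `O=[C:9]=[CH:4]F.C[Si](C)(C)OC[CH:3]=[O:1]>>C[Si](C)(C)OC[C@H:3]1[C@@H:4](F)[C:9](=O)[O:1]1`. Two bonds form, C4-C3 and C9-O1. C4-C9 drops to a single bond, and C3-O1 drops to a single bond. The two molecules become one four-membered ring of three carbons and one oxygen.

What would we make of this with only the drawing in hand? The forecaster reasoned that the aldehyde oxygen should attack C9 while C3 bends toward C4. It reasoned that the fluorine on C4 should make C9 more electrophilic and so speed that attack. It judged that the group on C3 should donate mildly. The forecaster pictured a polar transition state with zwitterionic character. That polarity should cost energy in the gas phase with no solvent to help. The forecaster concluded that this cost should shape the barrier. For the overall energy change, the forecaster argued that two pi bonds should give way to two new sigma bonds with a carbonyl retained. The price of closing a four-membered ring should offset some of that gain, and the forecaster still expected a reaction running downhill.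

Now we need energies on the board, and we fix the convention: what follows is electronic energy at ωB97M-V/def2-TZVP on geometries from B3LYP-D3(BJ)/def2-SVP in the gas phase wherever nothing else is named, with each barrier counted from the separated molecules. For the climb to the saddle point, the calculation finds a barrier in electronic energy above the separated molecules at ωB97M-V/def2-TZVP//B3LYP-D3(BJ)/def2-SVP in the gas phase that comes to 10.1 kcal/mol. The blind forecast of 27.0 kcal/mol for the barrier in electronic energy above the separated molecules at ωB97M-V/def2-TZVP//B3LYP-D3(BJ)/def2-SVP in the gas phase lies 16.9 kcal/mol over the calculated value. For the step from one side of the arrow to the other, we write down a -46.4 kcal/mol reaction energy in electronic energy between the separate, relaxed molecules of the two sides at ωB97M-V/def2-TZVP//B3LYP-D3(BJ)/def2-SVP in the gas phase. As for that overall balance, the blind forecast of -28.0 kcal/mol for the reaction energy in electronic energy between the separate, relaxed molecules of the two sides at ωB97M-V/def2-TZVP//B3LYP-D3(BJ)/def2-SVP in the gas phase lies 18.4 kcal/mol over the calculated value.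

Next we turn to the level of theory. Keeping the structures of the saddle point and of the minima on both sides as B3LYP-D3(BJ)/def2-SVP gave them, the barrier in electronic energy above the separated molecules in the gas phase is 4.7 kcal/mol at B3LYP-D3(BJ)/def2-SVP, 3.4 kcal/mol at B3LYP-D3(BJ)/6-31G(d), 11.0 kcal/mol at M06-2X/def2-TZVP, 12.5 kcal/mol at ωB97X-D/def2-TZVP and 10.1 kcal/mol at ωB97M-V/def2-TZVP. We can also write each entry as a shift, and we take them in turn. In electronic energy in the gas phase, the change from B3LYP-D3(BJ)/def2-SVP to B3LYP-D3(BJ)/6-31G(d)//B3LYP-D3(BJ)/def2-SVP lowers the barrier, counted from the separated molecules, by 1.3 kcal/mol. Beside that line goes the next one: in electronic energy in the gas phase, the change from B3LYP-D3(BJ)/def2-SVP to M06-2X/def2-TZVP//B3LYP-D3(BJ)/def2-SVP raises the barrier, counted from the separated molecules, by 6.3 kcal/mol. The third line on our board says that in electronic energy in the gas phase, the change from B3LYP-D3(BJ)/def2-SVP to ωB97X-D/def2-TZVP//B3LYP-D3(BJ)/def2-SVP raises the barrier, counted from the separated molecules, by 7.8 kcal/mol.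

Finally we bring in the solvent shifts, in two columns on the board. Going from the gas phase to a conductor-like polarizable continuum model of acetonitrile at B3LYP-D3(BJ)/def2-SVP, in electronic energy, raises the barrier, counted from the separated molecules, by 1.8 kcal/mol. Under it we note that going from the gas phase to the SMD (solvation model based on density) continuum model of acetonitrile at B3LYP-D3(BJ)/def2-SVP, in electronic energy, moves the barrier, counted from the separated molecules, by 1.0 kcal/mol, which counts as about the same. In the second column, going from the gas phase to a conductor-like polarizable continuum model of toluene at B3LYP-D3(BJ)/def2-SVP, in electronic energy, raises the barrier, counted from the separated molecules, by 1.1 kcal/mol. The entry beneath it completes the board: going from the gas phase to the SMD (solvation model based on density) continuum model of toluene at B3LYP-D3(BJ)/def2-SVP, in electronic energy, moves the barrier, counted from the separated molecules, by 0.8 kcal/mol, which counts as about the same.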